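`C/[N:7]=[N+:5](\C)[N-:8]c1ccc(F)cc1.Cl[C:6]#[CH:3]`

The ring to keep in view has five atoms at the saddle point: N7, N5 and N8 from the nitrogen chain, C3 and C6 from the alkyne. The reaction as drawn: `C/[N:7]=[N+:5](\C)[N-:8]c1ccc(F)cc1.Cl[C:6]#[CH:3]>>C[N:7]1[N:5](C)[N:8](c2ccc(F)cc2)[C:6](Cl)=[CH:3]1`. Take the two molecules one at a time. In `C/[N:7]=[N+:5](\C)[N-:8]c1ccc(F)cc1` the chain runs N7, N5, N8. N7 carries a methyl group and is double-bonded to N5. N5 carries the second methyl group and the formal positive charge. N8 is singly bonded to N5, carries the formal negative charge and bears a phenyl ring with fluorine para to the nitrogen. In `[CH:3]#[C:6]Cl` the two carbons share a triple bond: C6 bears the chlorine, C3 bears the hydrogen. Nothing leaves: every atom of both molecules ends up in `CN1C=C(Cl)N(c2ccc(F)cc2)N1C`.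

Now the connections. The ends of the chain are N7 and N8, and N5 stays in the middle with no new partner. The methyl-bearing end N7 goes to the hydrogen-bearing carbon C3, so N7-C3 forms. The aryl-bearing end N8 goes to the chlorine-bearing carbon C6, so N8-C6 forms. Both belong to the same step, and no bond breaks as drawn. Bookkeeping, note to self: N7-N5 drops to a single bond, which leaves N7 with its methyl group, N5 and C3. N5 keeps its methyl group and both nitrogen neighbours, and its formal charge is gone. N8 now has three bonds, and its formal charge is gone too. C3-C6 drops to a double bond, so each carbon still has four bonds. The product is a five-membered ring, neutral as drawn, running N7, N5, N8, C6, C3 and back to N7. The fluorine stays on its phenyl ring and the chlorine stays on C6.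

Next question: how high is this saddle point?

No structure was relaxed in a solvent: each number there rests on single points at the gas-phase geometries and is set against the gas phase; energies are electronic, at B3LYP-D3(BJ)/def2-SVP, the barrier counted from the complex of the two partners; 0.5 kcal/mol or less counts as about the same. The calculation finds a barrier of 17.9 kcal/mol in the gas phase for this ring closure. For acetonitrile, the conductor-like model raises the barrier by 0.9 kcal/mol; SMD raises it by 0.4 kcal/mol: the second counts as about the same as in the gas phase. For toluene, the conductor-like model raises the barrier by 0.5 kcal/mol; SMD leaves it unchanged to the tenth of a kcal/mol: both count as about the same as in the gas phase. Acetonitrile and toluene leave the barrier about where the other does, 0.4 kcal/mol apart, both in the conductor-like model. By charge is meant the IAO charge. The labelled atoms are the chain nitrogens N7, N5 and N8 and the alkyne carbons C3 and C6: N7-C3 forms, N8-C6 forms, N7-N5 drops to a single bond and C3-C6 drops to a double bond. The labelled atoms bear 0.24 e less charge, whatever its sign, at the transition state than at the reactant end of the path. Take 100 steps computed alike whose labelled atoms bear over 0.10 e less charge, signs aside, at the transition state: acetonitrile in the conductor-like model lowers the barrier in 31 of them, leaves it about the same in 35 and raises it in 34; this step is among the 34 with the higher barrier; in SMD acetonitrile leaves this step's barrier about the same.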